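What could the forecaster see? Only the drawn structures, the list of bonds that change, and the question asked. The reactant is `O=C[C:7]1([CH:2]=O)[O:8][CH2:9]1`, a three-membered ring of C7, O8 and C9 in which C7 carries two formyl groups. The products are `[O:8]=[CH2:9]` and `O=C[CH:7]=[C:2]=O`. No length, no bond order and no energy of the calculation was in view.

What must happen between the two drawings? C7-O8 breaks and C7-C9 breaks, which takes the ring apart at C7. C2-H2 breaks and C7-H2 forms, which puts the formyl hydrogen on the neighbouring carbon. In the drawings C9-O8 rises to a double bond and C2-C7 rises to a double bond.

How did the forecaster get to a barrier? The forecaster reasoned that two ring bonds and a shift of hydrogen between neighbouring carbons had to be managed at once. It thought that nothing in the structure offered an easy means of doing so. The forecaster judged that the hydrogen shift would go through a tight three-atom arrangement, and that the ring bonds would break without good orbital continuity. From multi-bond fragmentations of this kind the forecaster inferred where the barrier should lie.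

How did it picture the saddle point? The forecaster expected C7-O8 to be largely open, since the two formyl groups should stabilise radical or anionic character at C7. It thought that the migration of H2 would dominate, with H2 bridging C2 and C7. The forecaster assumed that C7-C9 would be only moderately stretched from its ring value. With one ring bond largely gone, the other mostly intact and the hydrogen in the middle, the position should be central.

Bond orders (Wiberg, IAO basis) and IAO charges are ours, at B3LYP-D3(BJ)/def2-SVP on the geometries of the data set of Grambow, Pattanaik and Green, as is any energy named at that level. The saddle point and the energies at B97-D3/def2-mSVP are that set's own: enthalpies in the gas phase, each side as the set optimised it, the molecules of a side together as one complex. The set checked that the motion of the imaginary mode fits the bonds that change, and it reports no path followed down from the saddle point.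

Where is the hydrogen at the saddle point? In the reactant the optimised structure has a C2-H2 distance of 1.11 Å in the reactant. At the saddle point, C2-H2 at the transition state, 1.26 Å, is shorter than C7-H2, 1.53 Å. For the new bond to hydrogen, the blind forecast of 1.35 Å for C7-H2 at the transition state is 0.18 Å shorter than the calculated value.

What of the ring? The reactant shows a C7-O8 distance of 1.45 Å in the reactant and a C7-C9 distance of 1.50 Å. The saddle point has a C7-O8 distance of 2.29 Å at the transition state and a C7-C9 distance of 1.91 Å. The forecast of 1.60 Å for C7-C9 is 0.31 Å shorter than the calculated value.

How far has each bond come in bond order? Among the ring bonds, C7-O8 has made 82% of its change in bond order, and C7-C9 has made 54% of its change in bond order. For the two bonds to hydrogen, C2-H2 has made 44% of its change in bond order, and C7-H2 has made 34% of its change in bond order. Between ring and hydrogen, C7-O8 is further along than C2-H2 at the transition state, and C7-C9 is further along than C7-H2 at the transition state. The two bonds that become double bonds show a C9-O8 bond order of 1.56 at the transition state and a C2-C7 bond order of 1.43.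

How does the charge on C7 compare between the two pictures? The calculation assigns 0.09 e on C7 in the reactant and -0.13 e on C7 at the transition state.

Where does the saddle point stand overall? On average the four forming and breaking bonds stand at 53% of their change in bond order, and the same analysis yields a synchronicity of 0.82 at the transition state. On its position, the blind forecast that the transition state would be central holds: the saddle point is central.

How do the two sides compare in energy? The data set has a reaction energy that comes to -11.7 kcal/mol. The way back meets a reverse barrier above the products' complex that comes to 63.1 kcal/mol.

How high is the forward climb? The calculation finds a barrier above the reactant that comes to 51.4 kcal/mol. Against that figure, the blind forecast of 72.0 kcal/mol for the barrier lies 20.6 kcal/mol over the calculated value.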